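Notes to self on the azide plus propene fork. Start with what the drawings show. The azide `C[Si](C)(C)[N:7]=[N+:5]=[N-:3]` carries a trimethylsilyl group on N7; N5 is the middle nitrogen with the formal positive charge, and N3 is the bare terminal nitrogen with the formal negative charge. The alkene `C[CH:9]=[CH2:2]` has a methyl group on C9, while C2 is the plain methylene end. So each partner has one substituted end and one unsubstituted end, and there are two ways of laying one across the other.

Way one, called substituted carbon at substituted nitrogen: N7-C9 forms and N3-C2 forms, which gives `C[Si](C)(C)[N:7]1[N:5]=[N:3][CH2:2][C@H:9]1C`. In that product the methyl-bearing carbon is a direct neighbour of the silylated nitrogen. Way two, called substituted carbon at terminal nitrogen: N7-C2 forms and N3-C9 forms, which gives `C[Si](C)(C)[N:7]1[N:5]=[N:3][C@@H:9](C)[CH2:2]1`. There the methylene carbon lies between the two substituted ring atoms. Both products are rings of five atoms with a nitrogen-nitrogen double bond drawn between N5 and N3, and in both the alkene bond between C9 and C2 drops to a single bond, as does the double bond between N7 and N5. In each case the reacting atoms form a ring of five atoms at the transition state. The bonds are of the same types in both ways; only the pairing of ends differs.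

What would one say from the structures alone? The forecaster reasoned from frontier orbitals. It thought that the filled pi orbital of propene would matter above all, and that its larger lobe should sit on C2 since the methyl group was thought to push density away from C9. The forecaster assumed that the empty pi orbital of the azide would have its larger lobe on N3. Pairing large lobe with large lobe should then join N3 to C2 and N7 to C9. The forecaster argued that the silyl group would feed density into N7, and that this should make N7 the less electrophilic end. Against this, the forecaster thought that bringing the silyl group and the methyl group side by side would carry a penalty, but it judged that a small methyl group and a long silicon-nitrogen bond should keep that penalty from overturning the orbital preference. The forecaster expected that the substituted carbon at substituted nitrogen path would have the lower barrier.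

Convention for the energies: barriers are counted from the separated molecules; unless something else is named they are given in electronic energy, in the gas phase, at ωB97M-V/def2-TZVP//B3LYP-D3(BJ)/def2-SVP. On the two barriers, the blind forecast that the substituted carbon at substituted nitrogen path would have the lower barrier does not hold: the barrier in electronic energy above the separated molecules at ωB97M-V/def2-TZVP//B3LYP-D3(BJ)/def2-SVP in the gas phase on the substituted carbon at terminal nitrogen path, 23.5 kcal/mol, and that on the substituted carbon at substituted nitrogen path, 23.0 kcal/mol, are about the same. For the gap itself, the barrier in electronic energy above the separated molecules at ωB97M-V/def2-TZVP//B3LYP-D3(BJ)/def2-SVP in the gas phase of the substituted carbon at substituted nitrogen path and that of the substituted carbon at terminal nitrogen path lie 0.5 kcal/mol apart, which counts as about the same. As a verdict on the fork, the substituted carbon at substituted nitrogen path and the substituted carbon at terminal nitrogen path lie too close to name a winner.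

Next question: how far have the new bonds come at each saddle point? For the wording, by bond order is meant the Wiberg bond order in the IAO basis, at B3LYP-D3(BJ)/def2-SVP. With the methyl carbon at the silylated nitrogen, N7-C9 stands at 36% of its change in bond order at the transition state of the substituted carbon at substituted nitrogen path, and N3-C2 stands at 40% of its change in bond order. With the pairing turned round, N7-C2 stands at 38% of its change in bond order at the transition state of the substituted carbon at terminal nitrogen path, and N3-C9 stands at 39% of its change in bond order. On where these saddle points lie along the way, the transition state is early in both paths. Set side by side, the two paths are about the same in the mean share of their change in bond order that the two forming bonds have made and the synchronicity, all at the transition state.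

What about the product side? In the calculation, the reaction energy in electronic energy between the separate, relaxed molecules of the two sides at ωB97M-V/def2-TZVP//B3LYP-D3(BJ)/def2-SVP in the gas phase on the substituted carbon at terminal nitrogen path, -23.9 kcal/mol, and that on the substituted carbon at substituted nitrogen path, -24.4 kcal/mol, are about the same.

One more check for later, the barriers at the level of the geometries themselves: the barrier in electronic energy above the separated molecules at B3LYP-D3(BJ)/def2-SVP in the gas phase on the substituted carbon at terminal nitrogen path, 17.8 kcal/mol, and that on the substituted carbon at substituted nitrogen path, 17.2 kcal/mol, are about the same.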